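What sits on the reacting atoms in `[CH:8]#[N+:3][CH2-:5].COC(=O)CC[C:1]#[CH:2]>>COC(=O)CC[C:1]1=[CH:2][CH:8]=[N:3][CH2:5]1`? As drawn, from left to right, this step is a 1,3-dipolar cycloaddition of a nitrile ylide to an alkyne.

In the ylide `[CH:8]#[N+:3][CH2-:5]`, C8 carries one hydrogen and C5 carries two. N3 stands between them with the formal positive charge, and C5 has the formal negative charge. In the alkyne `[CH:2]#[C:1]CCC(=O)OC`, C2 is the terminal carbon, with one hydrogen. C1 carries a chain of two methylene groups that ends in a methyl ester.

Which bonds change, and between which atoms? Two bonds form. C8-C2 joins the hydrogen-bearing end of the ylide to the terminal carbon of the alkyne, and C5-C1 joins the methylene end of the ylide to the substituted carbon of the alkyne. C2-C1 drops to a double bond.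

What is new in the product `COC(=O)CC[C:1]1=[CH:2][CH:8]=[N:3][CH2:5]1`? It is a five-membered ring with one nitrogen in it. C8 now bears a double bond to N3, C5 is a neutral ring methylene, and the formal charges are gone.

Both barriers are electronic energies in the gas phase, counted from the separated molecules, on geometries from B3LYP-D3(BJ)/def2-SVP. Between B3LYP-D3(BJ)/def2-SVP and ωB97M-V/def2-TZVP this step's barrier moves by +2.3 kcal/mol: from 7.6 kcal/mol to 9.9 kcal/mol. Over 143 steps of the class, computed alike, that change has a median of +2.8 kcal/mol; its middle eight tenths run from +2.2 kcal/mol to +3.5 kcal/mol: this step lies inside that span. A next step of this class computed alike: its barrier at B3LYP-D3(BJ)/def2-SVP plus the class's median, give or take 0.7 kcal/mol, is what to expect at ωB97M-V/def2-TZVP: it held in eight of ten or more of these steps. Taken as it is, this step's barrier at B3LYP-D3(BJ)/def2-SVP misses the one at ωB97M-V/def2-TZVP by 2.3 kcal/mol; once the median is added the distance is 0.5 kcal/mol (the sum: 10.4 kcal/mol): within the allowance. The 143 steps counted include this step.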